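`C/[N:9]=[CH:3]/[C:8](OC(F)(F)F)=[CH:5]\[O:1][C:4](C)=O`

We begin with the bonds that have to be made and broken, N9-C4 and O1-C4, and you can read both off the reaction as drawn: `C/[N:9]=[CH:3]/[C:8](OC(F)(F)F)=[CH:5]\[O:1][C:4](C)=O>>C[N:9](/[CH:3]=[C:8](/OC(F)(F)F)[CH:5]=[O:1])[C:4](C)=O`. The step drawn here, read from left to right, is a 1,5-shift of an acyl group from oxygen to nitrogen.

What is the reactant? It is an enol ester and an imine in one molecule. O1 carries the acetyl group through C4, and O1 is bonded to C5, a carbon with one hydrogen. C5 is double-bonded to C8, C8 bears a trifluoromethoxy group and is singly bonded to C3, and C3, also with one hydrogen, is double-bonded to N9, which carries a methyl group. What is the product? It is an amide and an aldehyde in one molecule, with C5 as the aldehyde carbon. Which bonds change? N9-C4 forms and O1-C4 breaks. N9-C3 drops to a single bond, C3-C8 rises to a double bond, C8-C5 drops to a single bond and C5-O1 rises to a double bond. What sits at C4? You find a methyl group and a carbonyl oxygen.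

No structure was relaxed in a solvent model: each such model acts on the gas-phase geometries as they are; as its zero a barrier has the reactant at its lowest located minimum; barriers are told in electronic energy, at B3LYP-D3(BJ)/def2-SVP. For this step the calculation gives a barrier of 11.8 kcal/mol in the gas phase and of 11.4 kcal/mol in a conductor-like polarizable continuum model of toluene, and the shift is -0.4 kcal/mol. Across the 155 steps counted in this class, the barrier shifts by a median of -0.9 kcal/mol, in eight of ten steps by -1.5 kcal/mol to -0.2 kcal/mol; this step, itself counted, lies within that span. Turning to a further step of this class, take 0.9 kcal/mol off its barrier in the gas phase to estimate the one in the conductor-like model of toluene, in most cases within 0.7 kcal/mol, the farthest that the span runs from its median; the margin is as wide as the shift scatters in the class and says nothing of a model's accuracy; the margin of this class is larger than half of its median shift (0.7 kcal/mol against 0.9 kcal/mol): in eight of ten counted steps the barrier shifts the same way, by -1.5 kcal/mol at one end and -0.2 kcal/mol at the other. On the present step 11.8 kcal/mol less 0.9 kcal/mol comes out at 10.9 kcal/mol, and the calculation in the conductor-like model of toluene has 11.4 kcal/mol, and that leaves 0.5 kcal/mol, inside the margin; with nothing taken off the gap would be 0.4 kcal/mol: on this step the rule does worse than leaving the barrier as it is.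

How often such an estimate holds was counted on some computed cases of the class; for further cases it may hold less often.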